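`CC(C)(C)[N:8]=[N+:3]=[N-:9].C[C:6]#[C:4]Br>>CC(C)(C)[n:8]1[n:3][n:9][c:4](Br)[c:6]1C`

`COc1ccc([N:8]=[N+:3]=[N-:9])cc1.C[C:6]#[C:4]Br>>COc1ccc(-[n:8]2[n:3][n:9][c:4](Br)[c:6]2C)cc1`

Read from left to right, both reactions drawn here are of one class: each is a 1,3-dipolar cycloaddition of an azide to an alkyne.

What stays the same in the tert-butyl member and the 4-methoxyphenyl member: the alkyne partner and the three nitrogens of the azide. The alkyne is a three-carbon chain, with a methyl group on C6, a bromine on C4, and a triple bond C6-C4 between those two carbons. In the azide the nitrogens stand in a row: N8 carries the substituent, N3 in the middle has the formal plus charge, and N9 at the end has the formal minus charge.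

Two bonds form in each reaction, N8-C6 and N9-C4. N8 ends up on the carbon with the methyl group, N9 on the carbon with the bromine. No bond breaks as drawn: C6-C4, N8-N3 and N3-N9 stay, now as bonds of a ring.

The one group that is changed sits on N8, directly on an atom that gains a bond. In the tert-butyl member N8 is bonded to a carbon carrying three methyl groups. In the 4-methoxyphenyl member N8 is bonded to a carbon of a benzene ring, and the methoxy group stands on the ring carbon opposite that one, further off from the reacting atoms.

Each product is a five-membered triazole ring, in the order N8, N3, N9, C4, C6. Bromine stays on C4, methyl on C6, and N8 keeps its group.

All barriers here come from one level, B3LYP-D3(BJ)/def2-SVP, in the gas phase; either member's barrier starts from the separated molecules; no structure is optimised anew for the other kind of energy: geometries and harmonic frequencies are those of B3LYP-D3(BJ)/def2-SVP; a gap is called only where it is larger than 1.0 kcal/mol; a free energy here means 298.15 K and an ideal gas at 1 atm for every molecule; at the saddle point the two molecules move as one: of two molecules' translation and rotation only one molecule's is left, and the free energy counts that loss where the electronic energy does not.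

The tert-butyl member comes to a barrier of 17.6 kcal/mol in electronic energy, the 4-methoxyphenyl member to one of 15.8 kcal/mol: the 4-methoxyphenyl member has the lower one, by 1.8 kcal/mol.

In free energy the calculation gives 29.8 kcal/mol for the tert-butyl member and 27.8 kcal/mol for the 4-methoxyphenyl member, a gap of 2.0 kcal/mol with the 4-methoxyphenyl member as the lower.

From electronic energy to free energy the tert-butyl member's barrier moves by +12.2 kcal/mol and the 4-methoxyphenyl member's by +12.0 kcal/mol; the gap, the 4-methoxyphenyl member's barrier less the tert-butyl member's, goes from -1.8 kcal/mol to -2.0 kcal/mol: a move of 0.2 kcal/mol.

Across 420 counted pairs of 327 reactions in this class, barriers move by 12.5 kcal/mol in the median, gaps by 0.5 kcal/mol, each taken without its sign; in eight of ten pairs the gap moves by 1.0 kcal/mol at most; of the 226 pairs whose gap is called in electronic energy, the order is kept in free energy by 165, turned round by 3 and too close to call for 58; this pair is one of those counted.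

With a further pair of the class in view, take the gap in electronic energy as the estimate of the gap in free energy, usually to within 1.0 kcal/mol; the barriers themselves move at least twice as far: 12.5 kcal/mol in the median against 0.5 kcal/mol; the 1.0 kcal/mol comes from the spread of the gaps' moves and holds nothing of the error of the harmonic treatment.

For this pair the gap's move is 0.2 kcal/mol: within the 1.0 kcal/mol of eight in ten; and the order stands: the lower barrier is the 4-methoxyphenyl member's in electronic energy and in free energy.

How often such an estimate holds was counted on some computed cases of the class; for further cases it may hold less often.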